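What could the forecaster see? I note it down. It had the two reactants, `C=[CH:1][OH:9]` and `N/[CH:7]=[CH:2]\O`, and the product, `C=[CH:1][C@@H:7](N)[CH:2](O)[OH:9]`. It had the bonds that change, the level and the medium. It had no number of the calculation. I read the same structures now.

I go through the drawing. In the reactants C1 carries the hydroxyl oxygen O9. In the product O9 is bonded to C2 and C1 is bonded to C7. That means C7-C1 forms. C2-O9 forms. C1-O9 breaks. The double bond drawn for C2-C7 in the reactant is a single bond in the product. The reacting atoms are C1, O9, C2 and C7, so the ring at the saddle point has four atoms.

Now the forecast. The forecaster reasoned that a four-centre exchange of a sigma bond with a pi bond is orbitally disfavoured. It reasoned that the departing vinylic carbon-oxygen bond is strong, so the barrier should be high. It thought the amino group would help somewhat by polarising the transition state. It pictured O9 delivered to C2 as a hydroxide-like fragment. Even with that help it expected a high barrier. The forecaster judged that the product should lie below the reactants. It concluded that the transition state would therefore be central. It expected C1-O9 to be considerably stretched but not gone. It expected C2-O9 to be substantially formed, and it guessed that C2-O9 would be slightly the longer of the two.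

Now the calculation. I take the geometry before anything else. The saddle point shows 1.59 Å for C7-C1 and 2.11 Å for C2-O9 and 1.67 Å for C1-O9 at the transition state. On the two bonds to oxygen: C2-O9 at the transition state, 2.11 Å, is longer than C1-O9, 1.67 Å.

Next I want bond orders. I fix the meaning: by bond order is meant the Wiberg bond order in the IAO basis, by charge the IAO charge, at B3LYP-D3(BJ)/def2-SVP on the data set's geometries. The calculation gives a bond order of 0.86 for C7-C1 at the transition state, and a bond order of 0.32 for C2-O9. For the breaking bond it gives a bond order of 0.58 for C1-O9. For the former double bond it gives a bond order of 1.05 for C2-C7. On how far each has come: C7-C1 has made 84% of its change in bond order, and C2-O9 has made 33% of its change in bond order. For the breaking bond, C1-O9 has made 46% of its change in bond order. Over all three, the three forming and breaking bonds have made 54% of their change in bond order on average. I check the charges as well. The calculation gives a charge of -0.61 e on O9 and a charge of 0.22 e on C2.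

Now the energies. I need the convention here: the level is B3LYP-D3/TZVP in the gas phase and the energies are given in electronic energy, unless something else is named; a barrier is counted from the separate reactants, each as the data set optimised it on its own. The saddle point and the energies, at B3LYP-D3/TZVP, come from the RGD1 data set, which assigned the saddle point to this reaction with a trained classifier and reports no path followed from it at a DFT level; ours, on the data set's geometries, are the bond orders and charges, at B3LYP-D3(BJ)/def2-SVP. The calculation gives a barrier of 48.4 kcal/mol in electronic energy at B3LYP-D3/TZVP in the gas phase (above the separate reactants, each as the data set optimised it on its own). For the two sides it gives a reaction energy of -24.6 kcal/mol in electronic energy at B3LYP-D3/TZVP in the gas phase (between the molecules of the two sides, each as the data set optimised it on its own). For the way back it gives a reverse barrier of 73.0 kcal/mol in electronic energy at B3LYP-D3/TZVP in the gas phase (above the product as the data set optimised it on its own).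

Now the verdicts, one by one. On the barrier: the blind forecast of 48.0 kcal/mol for the barrier in electronic energy at B3LYP-D3/TZVP in the gas phase (above the separate reactants, each as the data set optimised it on its own) was 0.4 kcal/mol too low, which counts as a hit. On the forming bond to oxygen: the blind forecast of 2.05 Å for C2-O9 at the transition state was 0.06 Å too short, which counts as a hit. On the breaking bond: the forecast of 1.95 Å for C1-O9 was 0.28 Å too long. On the look of the transition state: the blind forecast that the transition state would be central holds: the saddle point is central.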